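`[CH3:5][C:1]1([O:4][CH2:7][CH2:8][C@H:2]([NH:9]C(=O)c2nc3n(C)ccc3c(c2)Cc2cnc(cc2)-c2ccn(C)n2)[CH2:3]1)[CH3:6]`

A pair of methyl groups, C5 and C6, sits together on C1, directly beside the ring oxygen O4, and an amide nitrogen, N9, hangs from C2, with the methylene C3 between those carbons. Here is the whole molecule: `[CH3:5][C:1]1([O:4][CH2:7][CH2:8][C@H:2]([NH:9]C(=O)c2nc3n(C)ccc3c(c2)Cc2cnc(cc2)-c2ccn(C)n2)[CH2:3]1)[CH3:6]` The moving part is the ring itself, C8-C7-O4-C1-C3-C2, whose other members, C7 and C8, are plain methylene groups. C1 and C2 carry every group on the ring, and O4 bears no hydrogen. What happens here is a tetrahydropyran ring passing out of its chair. Beyond the amide carbonyl lies a fused pair of pyridine and methylated pyrrole, linked through a methylene to a pyridine that carries a methylated pyrazole, all of it remote from the ring. The geometries and energies were obtained with the neural network potential OrbMol v2. The chair is the one in which C5 on C1 is equatorial, C6 on C1 is axial and N9 on C2 is equatorial. The path starts from this chair, which need not be the lower one. A chair lies at the start and a twist-boat at the end.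

The forecaster began from the plain oxygen ring and its usual cost for leaving the chair, taking the bonds around O4 as a little softer to turn than those in an all-carbon ring. In the starting chair, methyl C6 was seen pressing on the hydrogens on the same face at C2 and C7, a tight contact across the short bonds at O4, and twisting the ring was thought to ease much of it. That relief was taken to bring the end form somewhat nearer the start than in the plain ring. Near the top, the forecaster reckoned, the paired methyls on C1 would pay back most of that relief in eclipsed contacts, leaving the barrier only a touch reduced. The amide on C2 was expected to keep an outward-pointing place in the twist-boat at little charge. Its hydrogen on N9 was judged already held by the neighbouring pyridine nitrogen and unlikely to turn to O4, and the distant aromatic groups were treated as spectators. The forecaster therefore settled on a barrier just under the plain ring's and an end form a little nearer the chair.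

Now the calculation. Gas-phase electronic energy is meant, counted from the starting minimum, save where noted. The path crosses a saddle point 9.0 kcal/mol above the start in electronic energy, and the same crest stands as a free energy barrier of 9.0 kcal/mol at 298 K (low modes after Grimme). The path was traced from a single initial conformer. The guess for the barrier in electronic energy, 9.8 kcal/mol, ended up 0.8 kcal/mol too high. Counted from the start, the final form is 3.8 kcal/mol higher in electronic energy. The forecast of 4.8 kcal/mol for end minus start in electronic energy turned out 1.0 kcal/mol too high. In free energy at 298 K the end lies at 3.4 kcal/mol against the start. That end form holds the ring behind a return barrier of 5.2 kcal/mol in electronic energy. The potential imitates ωB97M-V with def2-TZVPD. In the chair the total pucker of the ring is 0.55 Å, at the top 0.58 Å, in the twist-boat 0.77 Å. The opposite chair lies beyond this step and was not calculated.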